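Look at the groups on the reacting atoms in `CC(=O)[N-:2]/[N+:6](C)=[N:1]/C(F)(F)F.C[CH:3]=[CH2:8]>>CC(=O)[N:2]1[N:6](C)[N:1](C(F)(F)F)[CH2:8][C@@H:3]1C`. N2 carries an acetyl group and a formal negative charge, N6 carries a methyl group and a formal positive charge, and N1 carries a trifluoromethyl group. On the alkene, C3 bears a methyl group and C8 is the bare methylene end. As drawn, from left to right, this step is a 1,3-dipolar cycloaddition of an azimine to an alkene. Which bonds must form? N1-C8 and N2-C3 form, and a five-membered ring closes.

How high should the climb be? The forecaster reasoned that electron-withdrawing groups on both ends of the dipole would lower its highest occupied orbital. From the structures one would expect a mediocre match with an unactivated alkene. And the energy of the whole step? The forecaster expected two new sigma bonds to replace one carbon-carbon pi bond and the delocalized dipole, and that this exchange would release energy. It expected the two adjacent nitrogen-nitrogen single bonds of the ring to be weak. The lost stabilisation of the anion by the acetyl group should offset part of the gain as well.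

Now to the calculation, and first its convention: barriers are counted from the separated molecules; unless something else is named they are given in electronic energy, in the gas phase, at ωB97M-V/def2-TZVP//B3LYP-D3(BJ)/def2-SVP. So how high is the climb? You find a barrier in electronic energy above the separated molecules at ωB97M-V/def2-TZVP//B3LYP-D3(BJ)/def2-SVP in the gas phase that comes to 15.7 kcal/mol. The blind forecast of 19.0 kcal/mol for the barrier in electronic energy above the separated molecules at ωB97M-V/def2-TZVP//B3LYP-D3(BJ)/def2-SVP in the gas phase lies 3.3 kcal/mol over the calculated value.

Is that the only number you can quote for this saddle point? Zero-point energy is the first correction, and it brings a barrier in electronic energy with zero-point energy above the separated molecules at ωB97M-V/def2-TZVP//B3LYP-D3(BJ)/def2-SVP in the gas phase that comes to 17.4 kcal/mol. The enthalpy of activation is the enthalpy difference between the saddle point and the starting molecules, so it holds the electronic energy, the zero-point energy, the thermal energy and the pressure-volume term. Here the step has a barrier in enthalpy above the separated molecules at ωB97M-V/def2-TZVP//B3LYP-D3(BJ)/def2-SVP in the gas phase that comes to 16.5 kcal/mol. Now the free energy, where you meet a barrier in free energy (harmonic, 1 atm) above the separated molecules at ωB97M-V/def2-TZVP//B3LYP-D3(BJ)/def2-SVP in the gas phase that comes to 30.8 kcal/mol. The low modes come next, with a barrier in free energy (low modes after Grimme, 1 atm) above the separated molecules at ωB97M-V/def2-TZVP//B3LYP-D3(BJ)/def2-SVP in the gas phase that comes to 30.9 kcal/mol. The standard state is the last switch, and here stands a barrier in free energy (harmonic, 1 M) above the separated molecules at ωB97M-V/def2-TZVP//B3LYP-D3(BJ)/def2-SVP in the gas phase that comes to 28.9 kcal/mol. The same switch with the low modes brings a barrier in free energy (low modes after Grimme, 1 M) above the separated molecules at ωB97M-V/def2-TZVP//B3LYP-D3(BJ)/def2-SVP in the gas phase that comes to 29.0 kcal/mol.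

From where do you count? The two partners also form a complex, and that gives you a second zero. From it you read a barrier in electronic energy above the complex of the two partners at ωB97M-V/def2-TZVP//B3LYP-D3(BJ)/def2-SVP in the gas phase that comes to 20.7 kcal/mol. On the same zero, the free energy stands as a barrier in free energy (harmonic, 1 atm) above the complex of the two partners at ωB97M-V/def2-TZVP//B3LYP-D3(BJ)/def2-SVP in the gas phase that comes to 24.9 kcal/mol.

Where does the step lead? The path has a reaction energy in electronic energy between the minima at the two ends of the path at ωB97M-V/def2-TZVP//B3LYP-D3(BJ)/def2-SVP in the gas phase that comes to -39.2 kcal/mol. The two sides show a reaction energy in electronic energy between the separate, relaxed molecules of the two sides at ωB97M-V/def2-TZVP//B3LYP-D3(BJ)/def2-SVP in the gas phase that comes to -47.4 kcal/mol. The geometry method has a reaction energy in electronic energy between the minima at the two ends of the path at B3LYP-D3(BJ)/def2-SVP in the gas phase that comes to -35.3 kcal/mol. The blind forecast of -32.0 kcal/mol for the reaction energy in electronic energy between the separate, relaxed molecules of the two sides at ωB97M-V/def2-TZVP//B3LYP-D3(BJ)/def2-SVP in the gas phase lies 15.4 kcal/mol over the calculated value. This step's numbers are for its exo transition state.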